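In `[O:5]=[CH2:4].CC(C)[N:9]([NH2:2])[CH3:1]>>[OH:5][CH2:4][CH3:1].[H]/[N:2]=[N:9]/C(C)C` two bonds have to be made, C4-C1 and O5-H2, and two have to be broken, N9-C1 and N2-H2. The methyl carbon C1 passes from N9 to the carbonyl carbon C4, and H2 passes from N2 to the carbonyl oxygen O5. C4-O5 drops to a single bond, and N9-N2 rises to a double bond. The isopropyl group stays on N9, and N2 keeps its other hydrogen. At the saddle point the reacting atoms C1, C4, O5, H2, N2 and N9 form a ring of six atoms.

The saddle point and the minima on both sides were optimised at B3LYP-D3(BJ)/def2-SVP, in the gas phase. B3LYP/def2-SVP and M06-2X/def2-TZVP enter as single points on those optimised structures. Three questions are open for this one step. How high does the saddle point lie at each of the three levels? What does the reaction energy come to at each of them? How large are the shifts against the level of the geometry?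

Barriers are counted from the separated molecules; unless something else is named they are given in electronic energy, in the gas phase, at B3LYP-D3(BJ)/def2-SVP. For this joint transfer of C1 and H2 the calculation finds a 59.8 kcal/mol barrier in electronic energy above the separated molecules at B3LYP-D3(BJ)/def2-SVP in the gas phase. The first of the two single points gives a 65.8 kcal/mol barrier in electronic energy above the separated molecules at B3LYP/def2-SVP//B3LYP-D3(BJ)/def2-SVP in the gas phase. The second single point yields a 71.0 kcal/mol barrier in electronic energy above the separated molecules at M06-2X/def2-TZVP//B3LYP-D3(BJ)/def2-SVP in the gas phase.

Now the two sides of the equation, taken in the same order of levels. The level of the geometry brings a reaction energy in electronic energy between the separate, relaxed molecules of the two sides at B3LYP-D3(BJ)/def2-SVP in the gas phase that comes to -4.7 kcal/mol. The first single point brings a reaction energy in electronic energy between the separate, relaxed molecules of the two sides at B3LYP/def2-SVP//B3LYP-D3(BJ)/def2-SVP in the gas phase that comes to -6.9 kcal/mol. The second single point brings a reaction energy in electronic energy between the separate, relaxed molecules of the two sides at M06-2X/def2-TZVP//B3LYP-D3(BJ)/def2-SVP in the gas phase that comes to -8.0 kcal/mol.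

Two shifts of the barrier remain, and the dispersion term comes first. At B3LYP-D3(BJ)/def2-SVP, in electronic energy, the D3(BJ) dispersion term lowers the barrier, counted from the separated molecules, by 6.0 kcal/mol. For the last level of the series, in electronic energy in the gas phase, the change from B3LYP-D3(BJ)/def2-SVP to M06-2X/def2-TZVP//B3LYP-D3(BJ)/def2-SVP raises the barrier, counted from the separated molecules, by 11.2 kcal/mol.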